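Student: When `NOC(=O)OC(N)=O` gives off carbon dioxide, which bonds move, in what sequence, and how high is the climb?

Start with what the drawing tells you. Written with labels, the molecule is `N[O:3][C:7](=O)[O:6][C:9](N)=O`. In the middle sits C7, a carbonyl carbon that carries two single-bonded oxygens, O3 and O6. O3 bears an amino group on its other side. O6 bridges to C9, a second carbonyl carbon, and C9 carries an amino group of its own. The products are `O=[C:7]=[O:6]` and `N[O:3][C:9](N)=O`. Reading one side against the other, C9-O3 forms, while C9-O6 breaks and C7-O3 breaks. C7 and O6 stay joined and leave in the carbon dioxide. The four reacting atoms O3, C7, O6 and C9 make a ring of four atoms at the transition state.

What would one expect from the structures alone? A forecaster who saw no numbers reasoned that a transfer of an oxygen between two carbonyl carbons through so small a ring should be costly. It thought that the amino group on C9 would make that carbon a sluggish partner for the attack, which should add to the cost. On the sequence, the forecaster pictured addition and then elimination at an acyl carbon. It expected the contact of O3 with C9 to develop before C9-O6 gives way, because the carbonyl group on C9 was thought to absorb the incoming charge while the leaving unit is still attached. From that the forecaster concluded that the path would divide into an approach stage and a release stage. It also argued that the ring has to be paid for before the release of carbon dioxide is felt, so the transition state should sit near the middle of the path.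

Now walk along the computed path. Two conventions come in here: what follows is electronic energy at B3LYP-D3(BJ)/def2-SVP in the gas phase wherever nothing else is named, with each barrier counted from the minimum at the reactant end of the path, and by bond order is meant the Wiberg bond order in the IAO basis, by charge the IAO charge.

Look at the middle of the stretch, and compare there the two bonds at C9 with the bond from C7 to O3: at 50% of the stretch of the path in which the bonds change the electronic energy at B3LYP-D3(BJ)/def2-SVP in the gas phase is 34.5 kcal/mol above the minimum at the reactant end of the path, with C9-O3 at 1.95 Å (bond order 0.22), C9-O6 at 1.84 Å (0.43), C7-O3 at 1.45 Å (0.81). As to the sequence at C9, the blind forecast that C9-O3 would change before C9-O6 along the path does not hold: along the path C9-O3 lags behind C9-O6.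

Where does the top lie? The transition state comes at 57% of the stretch of the path in which the bonds change. On its position, the blind forecast that the transition state would be central holds: judged by how far the bond changes have come, the transition state is central.

How high is that top? The path's own profile has a barrier in electronic energy above the minimum at the reactant end of the path at B3LYP-D3(BJ)/def2-SVP in the gas phase that comes to 36.8 kcal/mol. A single-point energy on the same geometries yields a barrier in electronic energy above the minimum at the reactant end of the path at ωB97M-V/def2-TZVP//B3LYP-D3(BJ)/def2-SVP in the gas phase that comes to 39.4 kcal/mol. For the height, the blind forecast of 40.0 kcal/mol for the barrier in electronic energy above the minimum at the reactant end of the path at B3LYP-D3(BJ)/def2-SVP in the gas phase lies 3.2 kcal/mol over the calculated value.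

Is there any pause on the way? The blind forecast that the path would run in two stages does not hold: the path runs in one stage.

Finally, go to the product end and look at the same three distances once the carbon dioxide has separated: at 100% of the stretch of the path in which the bonds change the electronic energy at B3LYP-D3(BJ)/def2-SVP in the gas phase is 4.9 kcal/mol below the minimum at the reactant end of the path, with C9-O3 at 1.40 Å (bond order 0.92), C9-O6 at 2.60 Å (0.01), C7-O3 at 2.31 Å (0.05).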